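Start with what is drawn, and read it with me: `FC(F)[C:8]#[N+:2][S-:1].[CH2:5]=[O:7]>>FC(F)[C:8]1=[N:2][S:1][O:7][CH2:5]1`. Take the left side atom by atom. C8 carries a difluoromethyl group, with its two fluorines on the carbon next to C8, and C8 is triply bonded to N2. N2 bears the formal positive charge and is joined to S1, which bears the formal negative charge. So the reacting ends of this partner are C8 and S1, with N2 between them. In the second partner you have C5, a methylene end, double bonded to O7, and C5 carries two hydrogens and nothing else.

Now the right side. The product holds a five-membered ring. Walk around it and you meet C8, N2, S1, O7 and C5, and then you are back at C8. The difluoromethyl group still sits on C8. N2 keeps its place between C8 and S1, and on this side neither of those two atoms bears a formal charge. Read the neighbours of the other atoms too: C5 is joined to C8 and to O7, and O7 stands between C5 and S1. Two bonds form: C8-C5 and S1-O7. You also see that C5-O7 drops to a single bond, and that C8-N2 is drawn as a double bond on the right where the left has a triple bond.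

As drawn, from left to right, this step is a 1,3-dipolar cycloaddition of a nitrile sulfide to a carbonyl group. This way round is computed here as a rival to the other one; whether partners of these two kinds take it in an experiment is not said here.

You need two conventions for the path. For the energies, barriers are counted from the complex of the two partners; unless something else is named they are given in electronic energy, in the gas phase, at B3LYP-D3(BJ)/def2-SVP. For the bonds, bond orders are Wiberg bond orders in the IAO basis.

Now follow C8 and C5, and S1 and O7, along the path. How far apart do these atoms stand on the way up? At 24% of the stretch of the path in which the bonds change the electronic energy at B3LYP-D3(BJ)/def2-SVP in the gas phase is 7.4 kcal/mol above the complex of the two partners, with C8-C5 at 2.25 Å (bond order 0.18), S1-O7 at 2.67 Å (0.12).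

Where does the transition state lie? The transition state lies at 41% of the stretch of the path in which the bonds change. How high does it stand? The calculation gives a barrier of 9.7 kcal/mol in electronic energy above the complex of the two partners at B3LYP-D3(BJ)/def2-SVP in the gas phase. Beside that figure stands a barrier of 11.7 kcal/mol in electronic energy above the complex of the two partners at ωB97M-V/def2-TZVP//B3LYP-D3(BJ)/def2-SVP in the gas phase.

How far have the bonds come at the transition state? Judged by how far the bond changes have come at the transition state, 34% on average (under 40% early, over 60% late), the transition state is early; the per cent of the stretch says where it lies on the way, which is another measure. Along the path the bonds change in one stage.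

And where do C8-C5 and S1-O7 stand on the other side of the transition state? At 73% of the stretch of the path in which the bonds change the electronic energy at B3LYP-D3(BJ)/def2-SVP in the gas phase is 2.8 kcal/mol below the complex of the two partners, with C8-C5 at 1.58 Å (bond order 0.89), S1-O7 at 2.28 Å (0.61). The point at 73% of that stretch is not the path's end: its energy stands 21.3 kcal/mol above the minimum at the product end of the path. The calculation finds a reaction energy of -24.1 kcal/mol in electronic energy between the minima at the two ends of the path at B3LYP-D3(BJ)/def2-SVP in the gas phase. On the same geometries the more reliable ωB97M-V/def2-TZVP gives this step a reaction energy of -38.6 kcal/mol.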